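Here is a four-membered ring with a methyl group, an amino group and a hydroperoxy group on it: `C[C:9]1=[C:7](N)[CH:4]([O:2]O)C1>>C[C:9]12C[CH:4]1[C:7]2(N)[O:2]O`. A carbon-carbon bond forms, a carbon-oxygen bond forms, a carbon-oxygen bond breaks and a carbon-carbon double bond becomes a single bond: this step and the other members of its class, steps that start from one molecule, taken from a public data set and computed anew, share this pattern of bonds. Membership goes by the changing bonds and by which of them share an atom, not by what else the molecule bears; the largest member has 10 non-hydrogen atoms. Look at the reactant with me: what carries what? C9 and C7 are the two ends of the ring's double bond. C9 bears the methyl group, and C7 bears the amino group. C4 stands next to C7, carries one hydrogen and holds the hydroperoxy group through O2. An unlabelled methylene group links C4 and C9, and you will see no bond between those two atoms in the reactant.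

Which bonds change, then? C4-O2 breaks, and C7-O2 forms, so the hydroperoxy group ends up on C7 through the same oxygen. C4-C9 forms. C7-C9 drops to a single bond. At the saddle point, C4, C9, C7 and O2 make up a ring of four atoms.

And what is new in the product? You now have two three-membered rings sharing the C4-C9 bond, one completed by the methylene carbon and the other by C7. C7 now bears both the amino group and the hydroperoxy group.

On geometries from B3LYP-D3(BJ)/def2-SVP throughout: electronic energies in the gas phase, with barriers from the minimum at the reactant end of the path. -0.7 kcal/mol: by so much this step's barrier moves from M06-2X/def2-TZVP, 71.5 kcal/mol, to ωB97M-V/def2-TZVP, 70.8 kcal/mol. In its class, 125 steps computed alike, the same change comes to -2.7 kcal/mol in the median and to between -3.8 kcal/mol and -1.8 kcal/mol in eight of ten: this step lies over the upper end of that span. For a next step of this class computed alike, add the class's median to its barrier at M06-2X/def2-TZVP and allow 1.1 kcal/mol either way for the barrier at ωB97M-V/def2-TZVP: the sum lay that near in eight of ten or more of the steps counted. With nothing added this step's barriers at M06-2X/def2-TZVP and at ωB97M-V/def2-TZVP lie 0.7 kcal/mol apart; the sum with the median, 68.8 kcal/mol, is 2.0 kcal/mol off, outside the allowance; here the barrier at M06-2X/def2-TZVP taken as it is lies nearer than the sum. This step is one of the 125 steps counted.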